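Begin at the reactant end of the path, before any bond has started to change: two separate molecules, each with its formal structure intact. The step as drawn is `C/[CH:7]=[O+:4]/[O-:5].O=C[C:3](F)=[CH2:2]>>C[C@H:7]1[O:4][O:5][C@:3](F)(C=O)[CH2:2]1`. The step drawn here, read from left to right, is a 1,3-dipolar cycloaddition of a carbonyl oxide to an alkene.

The dipole is `C/[CH:7]=[O+:4]/[O-:5]`. Its three-atom chain runs C7, O4, O5: C7 carries a methyl group and one hydrogen and is double-bonded to O4, O4 bears the formal positive charge, and the terminal O5 bears the formal negative charge. The alkene is `O=C[C:3](F)=[CH2:2]`, and its two alkene carbons are unlike. C2 is a methylene end with two hydrogens. C3 carries a fluorine atom and a formyl group, both directly on the reacting carbon.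

Two bonds form, and each joins one end of the dipole to one alkene carbon. C7-C2 forms between the methyl-bearing carbon of the dipole and the methylene end of the alkene. O5-C3 forms between the negatively charged oxygen and the carbon that bears the fluorine and the formyl group. No bond is drawn as breaking outright. C7-O4 drops to a single bond, and C2-C3 drops to a single bond.

The product is `C[C@H:7]1[O:4][O:5][C@:3](F)(C=O)[CH2:2]1`, and it contains a five-membered ring. Walking round that ring gives C7, O4, O5, C3, C2 and back to C7, with the two oxygens still joined to each other. Neither formal charge remains in the product. C3 now has four singly bonded neighbours: C2, O5, the fluorine and the formyl carbon. C7 likewise has four: O4, C2, the methyl carbon and its hydrogen. C2 keeps its two hydrogens and stands in the ring as a methylene group between C3 and C7. The formyl group is drawn unchanged, as a substituent on the ring, and the methyl group is drawn unchanged on C7.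

The saddle point on this path has the exo shape, with the formyl group as the reference group. It is also s-cis: the oxygen of the formyl group lies on the same side of its bond to C3 as the double bond C2-C3.

A bond's progress is the share made of its change in Wiberg bond order from end to end of the path; the energies, electronic, in the gas phase, at B3LYP-D3(BJ)/def2-SVP, count from the complex of the two partners. This step's barrier is 1.8 kcal/mol and its reaction energy -56.3 kcal/mol. The saddle point has C7-C2 at 2.34 Å (bond order 0.25) and O5-C3 at 2.40 Å (bond order 0.15). There the two forming bonds have come 17% of their way on the mean; in its class, 105 steps computed alike, the median is 21% and eight of ten lie between 18% and 28%: this step lies at the lower edge of that span, within a point of its end. Halved at the median of their reaction energies, -52.4 kcal/mol, these steps show a median of 20% at the saddle points of the more downhill half and of 25% in the other half: in this class the bonds have come less far at the saddle points of the more downhill steps; this step is of the more downhill half. Beside two other classes computed alike, from the most downhill on, each with its median reaction energy and the median of how far the bonds have come at its saddle points: this step's class, 105 steps: -52.4 kcal/mol, 21%; a concerted [3,3] rearrangement of an O-allylic thiono compound to the S-allylic thiolo compound, 205 steps: -11.7 kcal/mol, 42%; a loss of dihydrogen from a five-membered ring (a 1,4-elimination across the ring), 189 steps: +10.5 kcal/mol, 47%. In this step's class the bonds have come within 7 points of the class's median in eight of ten or more of the steps: so much to allow for on a next step of the class; less far the more downhill that next step is.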